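The bonds to make and break all stand in this reaction: `COc1cccc([C@H:1]2[CH:8]=[CH:5][CH2:11][CH:6]=[CH:2]2)c1>>COc1cccc(-[c:1]2[cH:8][cH:5][cH:11][cH:6][cH:2]2)c1.[H][H]`. H1-H11 forms, and H1-C1 and C11-H11 break. I read that as a dehydrogenation: a cyclohexadiene ring turns into a benzene ring, and hydrogen leaves as a molecule. The arrow carries no reagent, so the starting material has to do the whole job alone.

Look at the left side. The six-membered ring runs C1, C8, C5, C11, C6, C2 and back to C1. C8-C5 and C6-C2 are its double bonds. C1 and C11 are the two saturated ring carbons, and they stand opposite each other, with one double bond on each side. C1 carries H1 and a phenyl group with a methoxy group in the meta position. C11 carries H11 and another hydrogen, which stays on that carbon and ends as a plain ring hydrogen on the right. The methoxy group stands on the other ring and carries no label.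

Now do the bookkeeping. Take H1 off C1 and H11 off C11, and each of those carbons has a bond to spare inside the ring. C1-C8, C1-C2, C5-C11 and C11-C6 are single as drawn on the left, and they gain double-bond character. C8-C5 and C6-C2 give up double-bond character. All six ring bonds end as bonds of a benzene ring, which keeps C1 joined to the methoxyphenyl group. No bond in that group changes. The reaction as drawn is one step: the two hydrogens come off C1 and C11 and join each other, and the ring bonds shift in the same step. What does that step cost in energy?

Energies are electronic, at B3LYP-D3(BJ)/def2-SVP; the barrier is counted from the minimum at the reactant end of the path; each number in a solvent rests on single points at the gas-phase geometries and is set against the gas phase; 0.5 kcal/mol or less counts as about the same. For this step the calculation finds a barrier of 44.9 kcal/mol in the gas phase. In acetonitrile the conductor-like model lowers the barrier by 0.3 kcal/mol and SMD leaves it unchanged to the tenth of a kcal/mol: both count as about the same as in the gas phase. In toluene the conductor-like model lowers the barrier by 0.2 kcal/mol and SMD raises it by 0.1 kcal/mol: both count as about the same as in the gas phase. Acetonitrile and toluene leave the barrier about where the other does, 0.1 kcal/mol apart, both in the conductor-like model.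

By charge is meant the IAO charge. The named atoms are the ring carbons C1, C2, C5, C6, C8 and C11 and the hydrogens H1 and H11: H1-C1 and C11-H11 break, H1-H11 forms, and the ring bonds between the carbons change their order. The named atoms bear 0.34 e less charge, whatever its sign, at the transition state than at the reactant end of the path. Take 100 steps computed alike whose named atoms bear over 0.10 e less charge, signs aside, at the transition state: acetonitrile in the conductor-like model lowers the barrier in 30 of them, leaves it about the same in 35 and raises it in 35; this step is among the 35 with about the same barrier; in SMD acetonitrile leaves this step's barrier about the same.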